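The diene `C[C:2]1=[CH:10][CH2:1][C:11](c2ccco2)=[CH:5][CH2:6]1` is a six-membered carbocycle whose two reacting carbons, C1 and C6, are methylene groups: C1 lies between C10, a ring methine, and C11, which bears a furyl group joined through the furan carbon next to oxygen; C6 lies between C5, a ring methine, and C2, which bears a methyl group. The step as drawn is `C[C:2]1=[CH:10][CH2:1][C:11](c2ccco2)=[CH:5][CH2:6]1>>C[c:2]1[cH:10][cH:1][c:11](-c2ccco2)[cH:5][cH:6]1.[H][H]`. The step drawn here, read from left to right, is a loss of dihydrogen from a cyclohexa-1,4-diene to an arene. C1 and C6 stand para to each other, and each carries two hydrogens, of which one reacts: H1 on C1 and H6 on C6. H1-C1 breaks, C6-H6 breaks, and H1-H6 forms, giving dihydrogen, `[H][H]`. The diene is drawn with its double bonds at C10-C2 and C5-C11. In the arene `C[c:2]1[cH:10][cH:1][c:11](-c2ccco2)[cH:5][cH:6]1`, C1 and C6 each bear one hydrogen, and the six ring bonds, C1-C10, C10-C2, C2-C6, C6-C5, C5-C11 and C1-C11, are all drawn alike. As its zero a barrier has the reactant at its lowest located minimum; every barrier here is an electronic energy at B3LYP-D3(BJ)/def2-SVP; every structure stays as optimised in the gas phase; a solvent model changes the energy alone. In the gas phase this step's barrier is 48.1 kcal/mol; in a conductor-like polarizable continuum model of toluene it is 47.9 kcal/mol; the shift with the change of medium is -0.2 kcal/mol. Across the 117 steps counted in this class, the shifts centre on a median of -0.2 kcal/mol, with eight of ten inside -0.3 kcal/mol to -0.1 kcal/mol; this step, itself counted, lies within that span. When a further step of the class is taken up, its barrier in the gas phase less 0.2 kcal/mol stands for the one in the conductor-like model of toluene, the margin being 0.1 kcal/mol (so far does the span reach from its median); the margin speaks of the shift alone and leaves open whether the continuum model is right. Put to this step, the rule gives 48.1 kcal/mol less 0.2 kcal/mol, or 47.9 kcal/mol: to the tenth the barrier computed in the conductor-like model of toluene; without the 0.2 kcal/mol of the rule the gap is 0.2 kcal/mol.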